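Start from the drawing: `F[c:4]1[n:1][n:7][cH:6][n:3][n:11]1.[CH:2]#[CH:9]>>F[C@:4]12[N:1]=[N:7][C@H:6]([N:3]=[N:11]1)[CH:9]=[CH:2]2`. C4 carries a fluorine atom and has the ring nitrogens N1 and N11 as neighbours. C6 carries a hydrogen atom and has N7 and N3 as neighbours. C2 and C9 each carry one hydrogen atom. What must change? Two bonds form, C4-C2 and C6-C9. N1-N7 and N11-N3 are drawn double in the product, and so is C2-C9.

The step drawn here, read from left to right, is a Diels-Alder reaction of an azine with an alkyne.

What barrier should one look for? The forecaster reasoned that four ring nitrogens make the ring strongly electron-poor. It thought that the fluorine on C4 should lower the ring's empty orbital still further and narrow the gap to the filled orbital of the alkyne. The lost delocalization of the ring should cost something, but the forecaster judged that cost modest for a ring with so many nitrogens. For the whole step, the forecaster reasoned that two new carbon-carbon sigma bonds should outweigh one carbon-carbon pi bond and the ring's pi system. It expected the lost delocalization to hold that gain back.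

How high is the saddle point, and counted from what? What follows is electronic energy at ωB97M-V/def2-TZVP on geometries from B3LYP-D3(BJ)/def2-SVP in the gas phase, with each barrier counted from the separated molecules, wherever nothing else is named. The calculation arrives at a 17.4 kcal/mol barrier at ωB97M-V/def2-TZVP//B3LYP-D3(BJ)/def2-SVP in the gas phase, in electronic energy, above the separated molecules. The blind forecast of 20.0 kcal/mol for the barrier in electronic energy above the separated molecules at ωB97M-V/def2-TZVP//B3LYP-D3(BJ)/def2-SVP in the gas phase was 2.6 kcal/mol too high.

Where else can the count start? The partners also form a complex, a minimum at the reactant end of the path. For the same saddle point the calculation then has a 21.1 kcal/mol barrier at ωB97M-V/def2-TZVP//B3LYP-D3(BJ)/def2-SVP in the gas phase, in electronic energy, above the complex of the two partners. How far apart do the two zeros lie? Counted from the complex of the two partners the barrier in electronic energy at B3LYP-D3(BJ)/def2-SVP in the gas phase is 4.9 kcal/mol higher than counted from the separated molecules. The depth of the complex is no sharp number here: in a double-zeta basis close partners borrow each other's basis functions, and that lowers both the complex and the transition state by a few kcal/mol against the separated molecules.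

Does the answer depend on the method, with the structures left untouched? One set of structures, the saddle point and the minima on both sides as optimised at B3LYP-D3(BJ)/def2-SVP, gives a barrier in electronic energy above the separated molecules in the gas phase of 13.5 kcal/mol at B3LYP-D3(BJ)/def2-SVP, 13.2 kcal/mol at M06-2X/6-31G(d), 17.0 kcal/mol at M06-2X/def2-TZVP and 17.4 kcal/mol at ωB97M-V/def2-TZVP. What does each change amount to? Going from B3LYP-D3(BJ)/def2-SVP to M06-2X/6-31G(d)//B3LYP-D3(BJ)/def2-SVP, in electronic energy in the gas phase, moves the barrier, counted from the separated molecules, by 0.3 kcal/mol: the two values count as about the same. Next, going from B3LYP-D3(BJ)/def2-SVP to M06-2X/def2-TZVP//B3LYP-D3(BJ)/def2-SVP, in electronic energy in the gas phase, raises the barrier, counted from the separated molecules, by 3.5 kcal/mol.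

Where does the step lead? The calculation reaches a reaction energy of -40.5 kcal/mol at ωB97M-V/def2-TZVP//B3LYP-D3(BJ)/def2-SVP in the gas phase, in electronic energy, between the separate, relaxed molecules of the two sides. The blind forecast of -25.0 kcal/mol for the reaction energy in electronic energy between the separate, relaxed molecules of the two sides at ωB97M-V/def2-TZVP//B3LYP-D3(BJ)/def2-SVP in the gas phase was 15.5 kcal/mol too high. The path has a reaction energy of -36.7 kcal/mol at ωB97M-V/def2-TZVP//B3LYP-D3(BJ)/def2-SVP in the gas phase, in electronic energy, between the minima at the two ends of the path. A second level gives a reaction energy of -36.6 kcal/mol at B3LYP-D3(BJ)/def2-SVP in the gas phase, in electronic energy, between the minima at the two ends of the path.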